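Question: for the reaction `C/[N+:3]([O-:9])=[CH:7]/c1ccc(F)cc1.C1CC1[C:5]#[CH:2]>>C[N:3]1[O:9][CH:2]=[C:5](C2CC2)[C@H:7]1c1ccc(F)cc1`, what barrier and what reaction energy does each level of theory give on one set of optimised structures?

Answer: two bonds have to be made, C7-C5 and O9-C2, and nothing in the drawing breaks outright. C7-N3 drops to a single bond, while C5-C2 goes from a triple bond to a double bond. C5 carries the cyclopropyl ring, C2 carries a hydrogen, and C7 carries the fluorophenyl ring. N3 has a positive formal charge and O9 a negative one; in the product both are neutral, and N3, O9, C2, C5 and C7 make up a five-membered ring.

The step drawn here, read from left to right, is a 1,3-dipolar cycloaddition of a nitrone to an alkyne.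

The saddle point and the minima on both sides were optimised at B3LYP-D3(BJ)/def2-SVP in gas phase, and at the saddle point the reacting atoms form a ring of five atoms. Every other level is a single point on those structures. How high is the barrier at the level of the geometry, and what do the other levels give?

Unless the sentence names something else, read every energy as electronic energy at B3LYP-D3(BJ)/def2-SVP in the gas phase and every barrier as measured from the separated molecules.

The reference level gives a 12.3 kcal/mol barrier at B3LYP-D3(BJ)/def2-SVP in the gas phase, in electronic energy, above the separated molecules. For the whole step, the calculation finds a reaction energy of -43.2 kcal/mol at B3LYP-D3(BJ)/def2-SVP in the gas phase, in electronic energy, between the separate, relaxed molecules of the two sides.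

Next comes B3LYP/def2-SVP, with the same basis set and the dispersion term left off. This single point yields a 22.6 kcal/mol barrier at B3LYP/def2-SVP//B3LYP-D3(BJ)/def2-SVP in the gas phase, in electronic energy, above the separated molecules. Its figure for the whole step is a reaction energy of -34.3 kcal/mol at B3LYP/def2-SVP//B3LYP-D3(BJ)/def2-SVP in the gas phase, in electronic energy, between the separate, relaxed molecules of the two sides. With B3LYP-D3(BJ)/def2-SVP as the reference, B3LYP/def2-SVP//B3LYP-D3(BJ)/def2-SVP gives a barrier, counted from the separated molecules, that is 10.3 kcal/mol higher, in electronic energy in the gas phase.

Now the basis set changes: B3LYP-D3(BJ)/def2-TZVP keeps the functional of the reference level. Here the saddle point stands at a 17.6 kcal/mol barrier at B3LYP-D3(BJ)/def2-TZVP//B3LYP-D3(BJ)/def2-SVP in the gas phase, in electronic energy, above the separated molecules. The step as a whole comes to a reaction energy of -35.6 kcal/mol at B3LYP-D3(BJ)/def2-TZVP//B3LYP-D3(BJ)/def2-SVP in the gas phase, in electronic energy, between the separate, relaxed molecules of the two sides. With B3LYP-D3(BJ)/def2-SVP as the reference, B3LYP-D3(BJ)/def2-TZVP//B3LYP-D3(BJ)/def2-SVP gives a barrier, counted from the separated molecules, that is 5.3 kcal/mol higher, in electronic energy in the gas phase.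

The remaining level differs from the reference in both functional and basis set. On the same structures it yields a 13.6 kcal/mol barrier at M06-2X/6-31G(d)//B3LYP-D3(BJ)/def2-SVP in the gas phase, in electronic energy, above the separated molecules. For the whole step it gives a reaction energy of -49.4 kcal/mol at M06-2X/6-31G(d)//B3LYP-D3(BJ)/def2-SVP in the gas phase, in electronic energy, between the separate, relaxed molecules of the two sides. With B3LYP-D3(BJ)/def2-SVP as the reference, M06-2X/6-31G(d)//B3LYP-D3(BJ)/def2-SVP gives a barrier, counted from the separated molecules, that is 1.3 kcal/mol higher, in electronic energy in the gas phase.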